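`[BH3-:5][NH3+:6].FC(F)(F)c1ccc([C:1](C(F)(F)F)=[O:7])cc1>>[BH2:5][NH2:6].FC(F)(F)c1ccc([C@@H:1](C(F)(F)F)[OH:7])cc1`

`[BH3-:5][NH3+:6].Cc1ccc([C:1](C(F)(F)F)=[O:7])cc1>>[BH2:5][NH2:6].Cc1ccc([C@@H:1](C(F)(F)F)[OH:7])cc1`

One class holds both reactions shown: taken from left to right as drawn, either one is a transfer of two hydrogens from an amine borane to a carbonyl group.

The two reactions differ in one group: the ring substituent para to the ring carbon bonded to C1 is a trifluoromethyl group in the 4-(trifluoromethyl)phenyl member and a methyl group in the 4-methylphenyl member. The left-hand side of each reaction holds two molecules. One is the amine borane, in which B5 and N6 are bonded to each other and carry formal charges, negative on B5 and positive on N6; H5 stands on B5 and H6 on N6. The other is an aryl ketone whose carbonyl carbon C1 bears a trifluoromethyl group and is double-bonded to O7. The right-hand side also holds two molecules: an uncharged boron-nitrogen compound with two hydrogens on each of B5 and N6, and an alcohol. The same bond changes separate the two sides in both members. H5-C1 and H6-O7 are new bonds, B5-H5 and H6-N6 are lost, and C1-O7 drops to a single bond. The changed group stands on none of the atoms whose bonds change and next to none of them. It lies further off, with the benzene ring between it and C1: on the left-hand side C1 is the carbonyl carbon, and on the right-hand side, with the group at the same ring position, C1 is the alcohol carbon bearing the former H5 and O7.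

In the solvent model no structure is relaxed again: reactants and products stand as optimised in the gas phase; for both members the reaction energy is taken between the separate, relaxed molecules of the two sides, right-hand side less left-hand side; which member has the lower, that is the more negative, reaction energy is said only for differences above 1.0 kcal/mol; the four reaction energies are electronic energies, computed at B3LYP-D3(BJ)/def2-SVP.

In the gas phase, -24.9 kcal/mol is computed as the reaction energy of the 4-(trifluoromethyl)phenyl member, -22.7 kcal/mol as that of the 4-methylphenyl member; the 4-(trifluoromethyl)phenyl member's reaction energy is the lower of the two, by 2.2 kcal/mol.

The 4-(trifluoromethyl)phenyl member has a reaction energy of -15.8 kcal/mol in a conductor-like polarizable continuum model of acetonitrile, the 4-methylphenyl member one of -13.2 kcal/mol; the 4-(trifluoromethyl)phenyl member's reaction energy is the lower of the two, by 2.6 kcal/mol.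

The 4-methylphenyl member's reaction energy less the 4-(trifluoromethyl)phenyl member's equals the energy of an exchange on paper, in which the 4-methylphenyl member's reaction runs forwards and the 4-(trifluoromethyl)phenyl member's backwards.

On going from the gas phase to the conductor-like model of acetonitrile the reaction energy of the 4-(trifluoromethyl)phenyl member shifts by +9.1 kcal/mol, the one of the 4-methylphenyl member by +9.5 kcal/mol; the difference was +2.2 kcal/mol and becomes +2.6 kcal/mol: a change of 0.4 kcal/mol.

From 249 reactions of this class 271 pairs were formed and counted: the median sizes are 10.4 kcal/mol for the shift of a reaction energy and 0.6 kcal/mol for the change of a difference; in eight pairs out of ten the change stays at 1.3 kcal/mol or less; for the 198 pairs that can be ranked in the gas phase, the ranking in the conductor-like model of acetonitrile is the same in 183, reversed in 1 and too close to call in 14; this pair was itself counted.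

Given a further pair from this class, no correction is applied: the difference in the gas phase is taken over in the conductor-like model of acetonitrile, and eight times out of ten that misses by 1.3 kcal/mol or less; the lower member stays the lower in 183 of 198 pairs that can be ranked; one reaction energy alone shifts by 10.4 kcal/mol in the median, at least double the 0.6 kcal/mol of a difference; the accuracy of the continuum model is not what these counts test.

For this pair the rule is off by 0.4 kcal/mol, a miss within the 1.3 kcal/mol that covers eight pairs in ten; in the gas phase as in the conductor-like model of acetonitrile, the lower reaction energy belongs to the 4-(trifluoromethyl)phenyl member.

How often such an estimate holds was counted on some computed cases of the class; for further cases it may hold less often.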